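`C[C@H:5](CSC(=O)c1ccccc1)[C:6]([N:2]1[C@H:4]2CCCC[C@H]2C[C@H:7]1[C:1](O)=[O:3])=[O:8]`

A: A pyrrolidine ring and a cyclohexane ring share the bond between C4 and its unlabelled neighbour, and a benzene ring stands apart at the far end of a thioester chain: `C[C@H:5](CSC(=O)c1ccccc1)[C:6]([N:2]1[C@H:4]2CCCC[C@H]2C[C@H:7]1[C:1](O)=[O:3])=[O:8]`

B: Which bond turns?

A: The motion is a turn about the carbon-nitrogen bond in a tertiary amide. The carbonyl carbon C6 joins C5 of the chain to ring nitrogen N2, and C7, bonded to N2, carries the acid. The side of O8 is held by C4 at the start and by C7 at the end.

B: What supplied the numbers?

A: OrbMol v2 (a neural network potential) produced the energies and geometries.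

B: And the forecast made beforehand?

A: The forecaster had the structures, the kind of step and a remark on the starting form, and no number. It judged both forms strained, with branched C5 pressing on a tertiary ring carbon either way, and C4 the worse neighbour. At the end, it reasoned, the acid hydroxyl on C7 could donate a hydrogen bond to O8, which in the gas phase outweighed that penalty. It traced the barrier mainly to lost donation from the nitrogen lone pair into the carbonyl, trimmed by crowding around the nitrogen. At the transition state it pictured C6-N2 stretching as the nitrogen pyramidalized.

B: What did the calculation find?

A: Barriers count from the first minimum, as gas-phase electronic energy. The step has a barrier of 15.0 kcal/mol. A single starting conformer stands behind the barrier.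

B: And the way back?

A: The profile gives 25.7 kcal/mol for the reverse step. The end lies 10.7 kcal/mol below the start.

B: What happens at the axis?

A: At the saddle point C6-N2 stands at 1.44 Å; it is 1.36 Å at the start and 1.35 Å at the end. The angle sum at N2 goes from 358° at the start to about 345° in the transition structure and to 358° at the end. At the saddle point C6-C5 stands at 1.51 Å; it is 1.53 Å at the start and 1.52 Å at the end.

B: How does the carbonyl stand during the turn?

A: The torsion angle O8-C6-N2-C7 reads 77° at the transition state, against about -170° at the start and about 5° at the end. The torsion angle O8-C6-N2-C4 is about -10° at the start, -58° in the transition structure and about 170° at the end. At the saddle point C4 and C7 straddle the carbonyl plane and lean toward O8.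

B: Does anything else move?

A: The group joined through C5-C6 turns as well. The group joined through C7-C1 turns as well. The torsion N2-C7-C1-O3 passes from about -175° at the start to -93° at the saddle point and to about -35° at the end.

B: What was left out?

A: Just one of the two paths over the top was calculated.

B: What stands behind the method?

A: OrbMol v2 approximates ωB97M-V in def2-TZVPD.

B: And the verdicts?

A: The guess of 17.5 kcal/mol for the barrier was 2.5 kcal/mol too high. For end minus start the guess was -2.5 kcal/mol, 8.2 kcal/mol too high. For the axis at the transition state the guess, 1.44 Å, equals what was computed.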